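The imine `C/[N:6]=[CH:3]/C1OCCO1` carries a methyl group on N6 and the 1,3-dioxolan-2-yl group on C3; the imine `C/[N:6]=[CH:3]/c1cccc(F)c1` has the same methyl group on N6 and the 3-fluorophenyl group on C3. Both meet butadiene, `C=CC=C`, and the reaction of the 1,3-dioxolan-2-yl member is drawn as `[CH2:8]=[CH:7][CH:2]=[CH2:1].C/[N:6]=[CH:3]/C1OCCO1>>C[N:6]1[CH2:1][CH:2]=[CH:7][CH2:8][C@@H:3]1C1OCCO1`. Two bonds form, C8-C3 and C1-N6, and a ring of six atoms closes. The one change sits directly on C3, an atom that gains a bond, and N6 stands next to it.

The forecaster pictured the flat 3-fluorophenyl ring in conjugation with the carbon-nitrogen double bond. It reasoned that this conjugation would lower the empty orbital of the imine. It thought the meta fluorine would add an inductive pull. It expected the ring to keep helping at C3 as that carbon turned pyramidal. The forecaster argued that the saturated 1,3-dioxolan-2-yl carbon could offer no such conjugation, and it expected repulsion from the oxygen lone pairs near the reacting carbon. The forecaster expected the 3-fluorophenyl member to have the lower barrier, and it guessed the size of the gap.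

Unless the sentence names something else, read every energy as electronic energy at ωB97M-V/def2-TZVP on geometries from B3LYP-D3(BJ)/def2-SVP in the gas phase and every barrier as measured from the separated molecules. The blind forecast that the 3-fluorophenyl member would have the lower barrier does not hold: the barrier in electronic energy above the separated molecules at ωB97M-V/def2-TZVP//B3LYP-D3(BJ)/def2-SVP in the gas phase for the 3-fluorophenyl member, 23.1 kcal/mol, is higher than that for the 1,3-dioxolan-2-yl member, 21.6 kcal/mol. On the size of the gap, the blind forecast of 2.0 kcal/mol for the gap by which the 3-fluorophenyl member would lie below the other, both barriers taken in electronic energy above the separated molecules at ωB97M-V/def2-TZVP//B3LYP-D3(BJ)/def2-SVP in the gas phase, came out 3.5 kcal/mol too large. Across the change on C3, the barrier in electronic energy above the separated molecules at ωB97M-V/def2-TZVP//B3LYP-D3(BJ)/def2-SVP in the gas phase of the 3-fluorophenyl member lies 1.5 kcal/mol above that of the 1,3-dioxolan-2-yl member.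

The two transition states come next. By bond order is meant the Wiberg bond order in the IAO basis, by charge the IAO charge, at B3LYP-D3(BJ)/def2-SVP. The transition state is early in both members. The group stands on C3, and the bond to ask about next is C8-C3. The share of its change in bond order that C8-C3 has made at the transition state of the 1,3-dioxolan-2-yl member, 34%, is larger than that at the transition state of the 3-fluorophenyl member, 19%. N6 is the neighbour of C3, and the bond closing there is C1-N6. The share of its change in bond order that C1-N6 has made at the transition state of the 1,3-dioxolan-2-yl member, 42%, is smaller than that at the transition state of the 3-fluorophenyl member, 55%. Inside the 3-fluorophenyl member, C1-N6 is further along than C8-C3 at the transition state of the 3-fluorophenyl member. For N6 itself, the charge on N6 at the transition state of the 1,3-dioxolan-2-yl member, -0.25 e, is more negative than that at the transition state of the 3-fluorophenyl member, -0.18 e. At the two carbons of the other new bond, the two members are about the same in the charge on C8 and the charge on C3, all at the transition state. At the end of the step, the reaction energy in electronic energy between the separate, relaxed molecules of the two sides at ωB97M-V/def2-TZVP//B3LYP-D3(BJ)/def2-SVP in the gas phase for the 1,3-dioxolan-2-yl member, -35.5 kcal/mol, is lower than that for the 3-fluorophenyl member, -32.1 kcal/mol.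

Does the share of change made by C8-C3 go along with the barrier here?

In this pair the lower barrier in electronic energy above the separated molecules at ωB97M-V/def2-TZVP//B3LYP-D3(BJ)/def2-SVP in the gas phase goes with the larger share of its change in bond order that C8-C3 has made at the transition state.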